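`CC(=O)OC[C:2](=[O:4])[CH2:5][B:6]1OCCCO1`

A: C2 is a carbonyl carbon. It bears O4, an acetoxymethyl group and the methylene carbon C5. C5 in turn carries B6, and B6 carries two ring oxygens. That ring has six members. The step as drawn is `CC(=O)OC[C:2](=[O:4])[CH2:5][B:6]1OCCCO1>>CC(=O)OC[C:2]([O:4][B:6]1OCCCO1)=[CH2:5]`.

B: So which bonds must change?

A: B6-O4 forms and B6-C5 breaks. C5-C2 rises to a double bond, and C2-O4 drops to a single bond. The step drawn here, read from left to right, is a 1,3-shift of boron from carbon to oxygen in an alpha-boryl ketone.

B: What would one expect from the structures alone?

A: The forecaster reasoned that the lone pairs of O4 would donate into the empty orbital on boron. It expected B6-O4 to change before B6-C5. The forecaster argued that boron would release C5 once it had gained enough electron density from O4.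

B: And the shape of the path, and its height?

A: The forecaster reasoned that a cyclic flow of electrons would keep everything in one continuous stage. It expected a single transition state roughly midway. The forecaster judged that the two ring oxygens would blunt the Lewis acidity of boron and raise the barrier somewhat. The forecaster thought that swapping a weaker boron-carbon bond for a stronger boron-oxygen bond would make the step strongly exothermic. It concluded that a balance of the two would fix the barrier.

Let us follow the path from the reactant end. What follows is electronic energy at B3LYP-D3(BJ)/def2-SVP in the gas phase, with each barrier counted from the minimum at the reactant end of the path, wherever nothing else is named. Charges are IAO charges and bond orders are Wiberg bond orders in the IAO basis.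

B: What do B6-O4 and B6-C5 measure at the opening point of the stretch?

A: In the calculation, 1% of the way along the stretch of the path in which the bonds change, the electronic energy at B3LYP-D3(BJ)/def2-SVP in the gas phase lies 8.4 kcal/mol above the minimum at the reactant end of the path; B6-O4 measures 2.29 Å (bond order 0.09), B6-C5 measures 1.60 Å (0.90).

B: Where does the transition state lie?

A: The transition state comes at 47% of the stretch of the path in which the bonds change. The blind forecast that the transition state would be central holds: early or late is judged here by the bond orders: on average the two forming and breaking bonds have come 53% of their way at the transition state (early under 40%, late over 60%), which makes it central; the place on the way, in per cent of the stretch, is a second measure.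

B: How high is it?

A: The calculation gives a barrier of 27.0 kcal/mol at ωB97M-V/def2-TZVP//B3LYP-D3(BJ)/def2-SVP in the gas phase, in electronic energy, above the minimum at the reactant end of the path. On the path's own profile comes a barrier of 28.6 kcal/mol at B3LYP-D3(BJ)/def2-SVP in the gas phase, in electronic energy, above the minimum at the reactant end of the path. The blind forecast of 18.0 kcal/mol for the barrier in electronic energy above the minimum at the reactant end of the path at B3LYP-D3(BJ)/def2-SVP in the gas phase proved 10.6 kcal/mol too low.

B: Do B6-O4 and B6-C5 change together or one after the other?

A: B6-O4 reaches half of its change at 40% of the stretch of the path in which the bonds change, and B6-C5 reaches half of its change at 48% of that stretch. As for the sequence, the blind forecast that B6-O4 would change before B6-C5 along the path has the numbers leaning its way: they put B6-O4 ahead, though not by enough on every measure for a firm call.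

B: How many stages does the path have?

A: The forecast that the path would run in one stage holds: the path has a single stage.

B: Which values do B6-O4 and B6-C5 have just past the saddle point?

A: Next along the path, 50% of the way along the stretch of the path in which the bonds change, the electronic energy at B3LYP-D3(BJ)/def2-SVP in the gas phase lies 28.4 kcal/mol above the minimum at the reactant end of the path; B6-O4 measures 1.56 Å (bond order 0.67), B6-C5 measures 1.92 Å (0.44). The point at 50% of that stretch is not the path's end: its energy stands 39.5 kcal/mol above the minimum at the product end of the path. The step shows a -11.1 kcal/mol reaction energy at B3LYP-D3(BJ)/def2-SVP in the gas phase, in electronic energy, between the minima at the two ends of the path.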